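`c1ccc([C:9]#[N+:6][CH2-:3])cc1.CC(C)[C:1]#[CH:8]`

We have two bonds to make on this board, C9-C1 and C3-C8, in `c1ccc([C:9]#[N+:6][CH2-:3])cc1.CC(C)[C:1]#[CH:8]>>CC(C)[C:1]1=[CH:8][CH2:3][N:6]=[C:9]1c1ccccc1`. Nothing is drawn as broken outright, and C1-C8 and N6-C9 each stand triple on the left and double on the right. In `[CH2-:3][N+:6]#[C:9]c1ccccc1`, N6 carries the formal plus charge and C3 the formal minus charge. C9 bears the phenyl group and ends up bonded to C1, which bears the isopropyl group. C8 carries the terminal hydrogen of `[CH:8]#[C:1]C(C)C` and ends up bonded to the methylene end, C3. Reading around `CC(C)[C:1]1=[CH:8][CH2:3][N:6]=[C:9]1c1ccccc1`, we find C1, C8, C3, N6 and C9 in a ring of five atoms, and the formal charges are gone.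

As drawn, from left to right, this step is a 1,3-dipolar cycloaddition of a nitrile ylide to an alkyne.

All our structures have one origin: the saddle point and the minima on both sides are optimised at B3LYP-D3(BJ)/def2-SVP, and every other level is a single point on those geometries. We put three questions on the board. How high does the saddle point stand above the separated molecules? How far does that height differ from one level to the next? And how much energy lies between the two sides of the arrow at each level?

We need a reference before we write any energy down. The setting, unless another is named: electronic energy, B3LYP-D3(BJ)/def2-SVP, the gas phase, with a barrier measured from the separated molecules.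

We take the shifts before the barriers, and we begin with the dispersion term. At B3LYP-D3(BJ)/def2-SVP, in electronic energy, the D3(BJ) dispersion term lowers the barrier, counted from the separated molecules, by 7.4 kcal/mol. Next we keep that functional with its dispersion term and change the basis set. Set against B3LYP-D3(BJ)/def2-SVP, B3LYP-D3(BJ)/6-31G(d)//B3LYP-D3(BJ)/def2-SVP lowers the barrier, counted from the separated molecules, by 1.7 kcal/mol; both barriers are in electronic energy in the gas phase. Then we turn to a second functional, on two basis sets, and we write each shift against the same reference. Set against B3LYP-D3(BJ)/def2-SVP, M06-2X/6-311+G(d,p)//B3LYP-D3(BJ)/def2-SVP raises the barrier, counted from the separated molecules, by 2.6 kcal/mol; both barriers are in electronic energy in the gas phase. Set against B3LYP-D3(BJ)/def2-SVP, M06-2X/6-31G(d)//B3LYP-D3(BJ)/def2-SVP moves the barrier, counted from the separated molecules, by 0.9 kcal/mol: the two values count as about the same; both barriers are in electronic energy in the gas phase. That leaves one level, with a functional and a basis set of its own. Set against B3LYP-D3(BJ)/def2-SVP, ωB97X-D/def2-TZVP//B3LYP-D3(BJ)/def2-SVP raises the barrier, counted from the separated molecules, by 3.7 kcal/mol; both barriers are in electronic energy in the gas phase.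

With the shifts written down, we come to the height of the saddle point itself, in the same order of levels. Level after level on the same structures (the saddle point and the minima on both sides, from B3LYP-D3(BJ)/def2-SVP), the barrier in electronic energy above the separated molecules in the gas phase reads 5.8 kcal/mol at B3LYP-D3(BJ)/def2-SVP, 13.2 kcal/mol at B3LYP/def2-SVP, 4.1 kcal/mol at B3LYP-D3(BJ)/6-31G(d), 8.4 kcal/mol at M06-2X/6-311+G(d,p), 6.7 kcal/mol at M06-2X/6-31G(d) and 9.5 kcal/mol at ωB97X-D/def2-TZVP.

Now the two sides of the arrow, in that order once more. We start with a reaction energy of -90.6 kcal/mol between the separate, relaxed molecules of the two sides, in electronic energy at B3LYP-D3(BJ)/def2-SVP in the gas phase. Next on the board stands a reaction energy of -81.6 kcal/mol between the separate, relaxed molecules of the two sides, in electronic energy at B3LYP/def2-SVP//B3LYP-D3(BJ)/def2-SVP in the gas phase. Then we write a reaction energy of -94.3 kcal/mol between the separate, relaxed molecules of the two sides, in electronic energy at B3LYP-D3(BJ)/6-31G(d)//B3LYP-D3(BJ)/def2-SVP in the gas phase. For the second functional we have a reaction energy of -90.7 kcal/mol between the separate, relaxed molecules of the two sides, in electronic energy at M06-2X/6-311+G(d,p)//B3LYP-D3(BJ)/def2-SVP in the gas phase, and beside it a reaction energy of -97.0 kcal/mol between the separate, relaxed molecules of the two sides, in electronic energy at M06-2X/6-31G(d)//B3LYP-D3(BJ)/def2-SVP in the gas phase. The final entry is a reaction energy of -93.7 kcal/mol between the separate, relaxed molecules of the two sides, in electronic energy at ωB97X-D/def2-TZVP//B3LYP-D3(BJ)/def2-SVP in the gas phase.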